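The forecaster reasoned that this four-membered ring would open in one event, with both breaking bonds going together. Let us put the step on the board: `COC(OC)[C@@:6]1(C)[CH2:9][C:2](=O)[O:4]1>>COC(OC)[C:6](C)=[CH2:9].O=[C:2]=[O:4]`. The ring holds C6, C9, C2 and O4. C6 is a quaternary carbon carrying a methyl group and a dimethoxymethyl group, C9 is a methylene, and C2 carries the carbonyl oxygen. Reading across the arrow, C6-O4 breaks and C9-C2 breaks, while C9-C6 rises to a double bond and O4-C2 rises to a double bond. The two ring bonds that remain become double bonds in the two products, an alkene and carbon dioxide.

Now let us follow the forecaster through those two breaking bonds. The forecaster reasoned that C6-O4 should run ahead of C9-C2. It thought the cumulene character developing at C2 would assist that cleavage. The forecaster expected positive character to appear on C6 as the carbon-oxygen bond stretches, and it reasoned that a tertiary centre would support that charge. It mistakenly thought the methyl and dimethoxymethyl groups should both donate electrons to that centre; the methyl group does, but the dimethoxymethyl group is inductively electron-withdrawing. The forecaster reasoned that this assumed help at C6 should bring the barrier below that of the same ring without substituents. The forecaster pictured a transition state with C6-O4 stretched further than C9-C2. It judged that one bond far along and the other on its way would make this a central transition state.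

We take these questions in turn at the board, beginning with the ring bond to oxygen. In the calculation we have C6-O4 measuring 1.48 Å at the reactant end of the path and C6-O4 measuring 2.20 Å at the transition state. The forecast of 2.10 Å for C6-O4 is 0.10 Å shorter than the calculated value and counts as a hit. Now we move across the ring to the carbon-carbon bond. The computed structures give C9-C2 measuring 1.52 Å at the reactant end of the path and C9-C2 measuring 1.76 Å at the transition state. For this bond, the forecast of 1.90 Å for C9-C2 is 0.14 Å longer than the calculated value and counts as a hit.

Next on the board comes the energy, and we should fix the convention for it. Here barriers are counted from the minimum at the reactant end of the path; unless something else is named they are given in electronic energy, in the gas phase, at ωB97X-D/def2-SVP//B3LYP-D3(BJ)/def2-SVP. For the step as a whole the calculation gives a -7.1 kcal/mol reaction energy in electronic energy between the minima at the two ends of the path at ωB97X-D/def2-SVP//B3LYP-D3(BJ)/def2-SVP in the gas phase. The climb itself comes out as a 41.8 kcal/mol barrier in electronic energy above the minimum at the reactant end of the path at ωB97X-D/def2-SVP//B3LYP-D3(BJ)/def2-SVP in the gas phase. The blind forecast of 34.0 kcal/mol for the barrier in electronic energy above the minimum at the reactant end of the path at ωB97X-D/def2-SVP//B3LYP-D3(BJ)/def2-SVP in the gas phase lies 7.8 kcal/mol under the calculated value.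

We return to the drawing and write bond orders and charges beside the atoms, and these need a convention of their own: by bond order is meant the Wiberg bond order in the IAO basis, by charge the IAO charge, at B3LYP-D3(BJ)/def2-SVP. For the two breaking bonds we write down a C9-C2 bond order of 0.59 at the transition state and a C6-O4 bond order of 0.17. For the two ring bonds that end as double bonds we write a C9-C6 bond order of 1.24 beside an O4-C2 bond order of 1.48. Let us add the charges on the carbonyl carbon and the ring oxygen. O4 starts with -0.37 e on O4 at the reactant end of the path and carries -0.54 e on O4 at the transition state. C2 starts with 0.52 e on C2 at the reactant end of the path and carries 0.57 e on C2 at the transition state.

How far have the two breaking bonds come? C9-C2 stands at 38% of its change in bond order, and C6-O4 stands at 80% of its change in bond order. At the transition state, C6-O4 is further along than C9-C2. The two breaking bonds have made 59% of their change in bond order on average at the transition state, and the path runs in one stage. As to where the transition state sits on the path, the blind forecast that the transition state would be central holds: this is a central transition state.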